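We begin with what the forecaster had on the board: the drawn structures, the two bonds that change, the level and the medium, and none of the calculated numbers. Let us write the step down: `C(CC[N:1](C[C@@H]([C@@H](n1ccc2ccccc12)c1ccccc1)O)CC1CCCCC1)[CH2:4][Br:6]>>C([N+:1]1(CC2CCCCC2)CCC[CH2:4]1)[C@H](O)[C@H](c1ccccc1)n1ccc2c1cccc2.[Br-:6]`.

This is a cyclisation in which an amine displaces bromide from its own chain.

In the reactant N1 bears three groups: the cyclohexylmethyl group, a four-carbon chain with Br6 on its terminal carbon C4, and a methylene group joined to the carbon with the hydroxyl group. N1-C4 forms and C4-Br6 breaks. The product is an ammonium cation with a new five-membered ring, and beside it stands bromide.

The forecaster reasoned that two neutral-looking centres would become a cation and an anion, with only their mutual attraction to pay for the separation. It concluded that such a step should be slow and that its transition state should be late. The forecaster thought the four-carbon tether would help, with few rotors to freeze. It expected a bent angle of attack to cost a little in return. The forecaster argued that the hydroxyl group might fold toward the departing bromide and ease the barrier. It pictured the forming nitrogen-carbon bond as fairly advanced and the carbon-bromine bond as stretched well beyond its normal length.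

Now we turn to the height of the climb. The neural network potential OrbMol v2 provided geometries and energies. One convention for the board: numbers mean gas-phase free energy (298 K, 1 atm, low modes after Grimme), measured from the minimum on the reactant side, where nothing else is named. For this step the calculation shows a barrier of 26.5 kcal/mol. The blind guess of 23.0 kcal/mol for the barrier was 3.5 kcal/mol too low. Next to the barrier we write a 6.9 kcal/mol reaction energy, from one end of the path to the other, with the products together as an ion pair. A single initial conformer underlies the barrier.

How far have the two bonds come at the transition state? The bond orders are Wiberg values, taken from GFN2-xTB. There we read N1-C4 with a bond order of 0.33 at the saddle and C4-Br6 with a bond order of 0.55. By these bond orders, the transition state lies earlier than the late one that the forecaster expected.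

Now the new bond in ångströms: the computed saddle point has N1-C4 measuring 2.04 Å in the transition structure. The forecast of 2.05 Å for N1-C4 came out 0.01 Å too long. In the product we find N1-C4 measuring 1.52 Å at the end of the path.

The bond to bromine remains. The reactant has C4-Br6 of length 1.96 Å at the start of the path, and the saddle point has C4-Br6 of length 2.49 Å in the transition structure. The forecast of 2.55 Å for C4-Br6 was 0.06 Å too long. The potential mimics ωB97M-V in def2-TZVPD. The reaction energy is uphill only because nothing solvates the ions in the gas phase: in a polar solvent such a ring closure runs downhill, to the ammonium salt.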